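Which bonds change when this five-membered ring gains a bond across itself, and how high is the barrier of that step?

Start with the groups in the drawing, `NC(=O)[c:3]1o[n:1][c:7](N)[cH:4]1>>NC(=O)[C:3]12O[N:1]1[C:7](N)=[CH:4]2`: a carboxamide group sits on C3, an amino group sits on C7, and C4, the ring atom between them, carries one hydrogen.

The class of this step gathers steps that start from one molecule, drawn from two public data sets and recomputed at one level, in each of which, as here, a carbon-nitrogen bond forms, an aromatic carbon-carbon bond becomes a double bond, an aromatic carbon-carbon bond becomes a single bond, an aromatic carbon-nitrogen bond becomes a single bond, an aromatic carbon-oxygen bond becomes a single bond and an aromatic nitrogen-oxygen bond becomes a single bond. In the steps of one class the same bonds change and the same ones share an atom; the members have at most 10 non-hydrogen atoms.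

The reactant is a five-membered aromatic ring in which one oxygen stands between C3 and N1, and the ring runs on from N1 through C7 and C4 back to C3. N1 bears no substituent. In the step, C3-N1 forms, a new bond between two atoms that in the reactant have the oxygen as their common neighbour. C3-C4 drops to a single bond, C7-N1 drops to a single bond, and C7-C4 rises to a double bond.

The product is a bicycle with C3-N1 as its shared bond: a three-membered ring of C3, N1 and the oxygen, fused to a four-membered ring of C3, N1, C7 and C4. C3 is now a saturated carbon bonded to the oxygen, N1, C4 and the carboxamide carbon. N1 now has three single bonds, to the oxygen, C3 and C7. C7 bears the amino group on the new double bond, and C4 keeps its hydrogen at the other end.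

One level throughout, B3LYP-D3(BJ)/def2-SVP, geometries and harmonic frequencies included; 298.15 K, an ideal gas at 1 atm; in this class one molecule passes through the saddle point; each barrier is taken from the minimum at the reactant end of the path. From electronic to Gibbs free energy a barrier adds three changes: zero-point energy, thermal enthalpy, and entropy times minus the temperature. The electronic barrier of this step, 91.4 kcal/mol, becomes 88.1 kcal/mol in free energy: the correction amounts to -3.3 kcal/mol. A lone molecule gives up neither its translation nor much of its rotation on the way up, so the entropy term stays small: -0.3 kcal/mol. The class is counted over 32 steps: their median correction is -3.5 kcal/mol, and four in five of them fall between -4.0 kcal/mol and -2.4 kcal/mol; the step told here lies inside that range. For a further step of the class: its electronic barrier less 3.5 kcal/mol, margin 1.1 kcal/mol: enough in at least four of five counted steps. What the median correction gives here, 87.9 kcal/mol, misses the computed 88.1 kcal/mol by 0.2 kcal/mol: inside the margin.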